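Notes on one step, with labels on the reacting atoms: `c1cccc(-[c:3]2c3cc(Cl)ccc3n(c(=O)[c:9]2[CH:7]CCC)CCC)c1.N#C[CH:2]=[CH2:5]>>c12ccc(Cl)cc2[c:3](-c2ccccc2)[c:9]([C@H:7](CCC)[CH2:5][CH:2]C#N)c(=O)n1CCC`.

The forecaster's first thought on seeing the structures was that the radical at C7 should be strongly delocalized into the ring at C9 and toward the lactam carbonyl group, but it was mistaken about the carbonyl, which is only cross-conjugated; the radical spreads to C3 instead. It reasoned that forming C7-C5 would sacrifice this stabilization. It expected the new radical on C2 to regain only part of that through the cyano group. The forecaster concluded that the step should be only moderately exothermic. It expected the barrier to be correspondingly higher than for a simple alkyl radical.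

The forecaster argued that the propyl chain on C7 and the phenyl group on C3 would flank the reacting centre. It expected the twisted phenyl group to hinder one flank of the approach. C7 should also pyramidalize as the alkene comes in. The forecaster judged that polar effects would help only modestly. It reasoned that the radical would be somewhat electron-rich through its alkyl substituent and the ring nitrogen. The adjacent carbonyl-bearing carbon should temper this, so the match with the electron-poor alkene should stay limited. The forecaster assumed that losing the dispersion contact between the acrylonitrile and the aromatic system would add slightly to the apparent barrier.

The forecaster reasoned that a step less exothermic than additions of unstabilized radicals should have a somewhat later transition state. It expected that transition state to be fairly early in absolute terms.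

As drawn, the step is an addition of a carbon radical to an alkene that carries an acceptor group.

Now the calculation. The neural network potential OrbMol v2 provided both geometries and energies. Gas-phase electronic energy is meant, measured from the two partners' complex.

For the whole step, the calculation finds a -11.4 kcal/mol reaction energy, between the path's two minima. The climb comes out as a 13.4 kcal/mol barrier. The blind guess of 11.0 kcal/mol for the barrier lies 2.4 kcal/mol under the calculated value. One arrangement and conformer of the partners was followed, and a lower one may exist.

Next, the bonds beside the reacting carbons. The alkene bond shows C5-C2 of length 1.33 Å at the reactant end, C5-C2 measuring 1.37 Å in the transition structure and C5-C2 measuring 1.49 Å at the end of the path. On the substrate, the bond joining the radical carbon to the ring shows C7-C9 at 1.38 Å at the reactant end of the path, C7-C9 measuring 1.44 Å in the transition structure and C7-C9 measuring 1.51 Å at the product end. The ring bond beyond it shows C9-C3 at 1.41 Å at the start of the path, C9-C3 measuring 1.37 Å in the transition state and C9-C3 measuring 1.35 Å at the product end of the path.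

Now the new bond. The optimised product has C7-C5 at 1.55 Å at the product end of the path, and the saddle point has C7-C5 at 2.16 Å at the saddle point. The forecast of 2.25 Å for C7-C5 is 0.09 Å longer than the calculated value. The potential imitates ωB97M-V/def2-TZVPD.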